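Start with the frontier orbitals of the two molecules in front of you, and take them by name: partner A is `[CH:4]#[N+:2][CH2-:3]`, which bears N2, C3 and C4, and partner B is `[N:8]#[C:1]C(F)(F)F`, which bears C1 and N8. Partner A has the HOMO of partner A at -5.8 eV at B3LYP-D3(BJ)/def2-SVP and the LUMO of partner A at -0.5 eV at B3LYP-D3(BJ)/def2-SVP. For partner B you have the HOMO of partner B at -10.7 eV at B3LYP-D3(BJ)/def2-SVP and the LUMO of partner B at -0.9 eV at B3LYP-D3(BJ)/def2-SVP. Which pairing of a filled orbital with an empty one is the narrower? Here is your answer: the gap from the HOMO of partner B to the LUMO of partner A at B3LYP-D3(BJ)/def2-SVP, 10.2 eV, is larger than the gap from the HOMO of partner A to the LUMO of partner B at B3LYP-D3(BJ)/def2-SVP, 4.9 eV. Keep the question of electron flow open until we reach the saddle point.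

Now read the step as drawn: `[CH:4]#[N+:2][CH2-:3].FC(F)(F)[C:1]#[N:8]>>FC(F)(F)[C:1]1=[N:8][CH2:3][N:2]=[CH:4]1`. The step drawn here, read from left to right, is a 1,3-dipolar cycloaddition of a nitrile ylide to a nitrile.

What can you see from the structures alone? C4 carries one hydrogen and is joined to N2. C3 is the methylene end on the other side of N2. C1 carries the trifluoromethyl group and is joined to N8. Two bonds form, C4-C1 and C3-N8, and no bond breaks. C1-N8 and N2-C4 are each drawn triple on the left and double on the right. The product is a ring of five atoms. Three questions are open now. How far has each new bond come at the saddle point? What has happened to the bonds already there? Which partner gives electrons?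

In what follows, by bond order is meant the Wiberg bond order in the IAO basis, by charge the IAO charge, at B3LYP-D3(BJ)/def2-SVP. The optimised structure of the saddle point has C4-C1 at 2.19 Å and C3-N8 at 2.62 Å at the transition state. At the other end you find C4-C1 measuring 1.48 Å at the product end of the path and C3-N8 measuring 1.45 Å. What about bond order? The bond order of C4-C1 at the transition state, 0.28, is larger than that of C3-N8, 0.16. On average the two forming bonds stand at 18% of their change in bond order at the transition state. The path has a single stage, and the saddle point is early. And the bonds already there? The saddle point has C1-N8 with a bond order of 2.63 at the transition state and N2-C3 with a bond order of 1.59. What motion belongs to this point? You find a single imaginary frequency of 252i cm-1.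

Now the electrons. Partner A has given up 0.23 e of charge at the transition state, and partner B has taken up 0.23 e of charge at the transition state.

A word on energies: energies are given in electronic energy at ωB97M-V/def2-TZVP//B3LYP-D3(BJ)/def2-SVP in the gas phase, unless something else is named, and a barrier is counted from the separated molecules. What does it cost to bend each partner into shape? The electronic distortion energy of partner A at B3LYP-D3(BJ)/def2-SVP in the gas phase, 7.5 kcal/mol, and that of partner B, 7.1 kcal/mol, are about the same. Against that stands an electronic interaction energy of -17.8 kcal/mol between the two distorted partners at the transition state at B3LYP-D3(BJ)/def2-SVP in the gas phase.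

How high is the barrier? The calculation arrives at a barrier in electronic energy above the separated molecules at ωB97M-V/def2-TZVP//B3LYP-D3(BJ)/def2-SVP in the gas phase that comes to -0.7 kcal/mol. Beside it stands a barrier in electronic energy above the complex of the two partners at ωB97M-V/def2-TZVP//B3LYP-D3(BJ)/def2-SVP in the gas phase that comes to 4.1 kcal/mol. Counted from the separated molecules this barrier is negative: the two first bind to a complex 4.8 kcal/mol below them, and the saddle point still lies below where they started.

And where does the step end? The ring closes with a reaction energy in electronic energy between the separate, relaxed molecules of the two sides at ωB97M-V/def2-TZVP//B3LYP-D3(BJ)/def2-SVP in the gas phase that comes to -73.7 kcal/mol.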